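Which of all these numbers is the barrier of this step?

Begin with what is drawn: `C/[CH:4]=[CH:8]/COC/[CH:7]=[CH:1]/[CH:5]=[CH:9]/Cl>>C[C@@H:4]1[C@H:8]2COC[C@H:7]2[CH:1]=[CH:5][C@H:9]1Cl`. A chlorine sits on C9, at one end of the chain C7, C1, C5, C9. A methyl group sits on C4, which is double-bonded to C8. Two methylene groups and an ether oxygen link C8 to C7. The step drawn here, read from left to right, is an intramolecular Diels-Alder reaction. The bonds C7-C8 and C9-C4 form, C1-C5 rises to a double bond, and C7-C1, C5-C9 and C8-C4 each drop to a single bond. The product has a six-membered carbon ring fused to a five-membered ring that holds the oxygen.

The forecaster reasoned that neither partner was strongly polarized. It expected the methyl and the chlorine to add some cost as neighbours on the new ring. The forecaster thought that the tether would force a partly eclipsed arrangement in the forming ring that holds the oxygen. A barrier somewhat above that of a plain unactivated cycloaddition was therefore expected. The forecaster reasoned that trading pi bonds for sigma bonds should be strongly downhill. The forecaster thought that the cis-fused rings, the adjacent methyl and chlorine and the lost conjugation of the diene would temper that.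

Now to your question. For everything that comes next, the level is ωB97M-V/def2-TZVP//B3LYP-D3(BJ)/def2-SVP in the gas phase, the energies are given in electronic energy and a barrier is counted from the reactant at its lowest located minimum, unless something else is named. On that footing the calculation arrives at a 27.9 kcal/mol barrier at ωB97M-V/def2-TZVP//B3LYP-D3(BJ)/def2-SVP in the gas phase, in electronic energy, above the reactant at its lowest located minimum. As for the height of the climb, the blind forecast of 27.0 kcal/mol for the barrier in electronic energy above the reactant at its lowest located minimum at ωB97M-V/def2-TZVP//B3LYP-D3(BJ)/def2-SVP in the gas phase came out 0.9 kcal/mol too low, which counts as a hit.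

Now change the kind of energy, one step at a time. Zero-point energy brings a 28.9 kcal/mol barrier at ωB97M-V/def2-TZVP//B3LYP-D3(BJ)/def2-SVP in the gas phase, in electronic energy with zero-point energy, above the reactant at its lowest located minimum. Enthalpy comes next, with a 27.5 kcal/mol barrier at ωB97M-V/def2-TZVP//B3LYP-D3(BJ)/def2-SVP in the gas phase, in enthalpy, above the reactant at its lowest located minimum. Free energy gives a 32.3 kcal/mol barrier at ωB97M-V/def2-TZVP//B3LYP-D3(BJ)/def2-SVP in the gas phase, in free energy (harmonic, 1 atm), above the reactant at its lowest located minimum. The treatment of the low modes gives a 31.2 kcal/mol barrier at ωB97M-V/def2-TZVP//B3LYP-D3(BJ)/def2-SVP in the gas phase, in free energy (low modes after Grimme, 1 atm), above the reactant at its lowest located minimum.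

The standard state of a free energy for a dissolved species is the fixed reference concentration at which that species is counted. With that reference the calculation has a 31.2 kcal/mol barrier at ωB97M-V/def2-TZVP//B3LYP-D3(BJ)/def2-SVP in the gas phase, in free energy (low modes after Grimme, 1 M), above the reactant at its lowest located minimum.

The starting point of the count is a choice as well, and the minimum at the reactant end of the path is a starting point of its own. From there the climb comes out as a 24.7 kcal/mol barrier at ωB97M-V/def2-TZVP//B3LYP-D3(BJ)/def2-SVP in the gas phase, in electronic energy, above the minimum at the reactant end of the path.

Last, look at where the step leads. The path ends with a -42.8 kcal/mol reaction energy at ωB97M-V/def2-TZVP//B3LYP-D3(BJ)/def2-SVP in the gas phase, in electronic energy, between the minima at the two ends of the path. The path also carries a -38.3 kcal/mol reaction energy at B3LYP-D3(BJ)/def2-SVP in the gas phase, in electronic energy, between the minima at the two ends of the path. The step shows a -39.6 kcal/mol reaction energy at ωB97M-V/def2-TZVP//B3LYP-D3(BJ)/def2-SVP in the gas phase, in electronic energy, between the reactant and the product, each at its lowest located minimum. The blind forecast of -30.0 kcal/mol for the reaction energy in electronic energy between the reactant and the product, each at its lowest located minimum at ωB97M-V/def2-TZVP//B3LYP-D3(BJ)/def2-SVP in the gas phase came out 9.6 kcal/mol too high.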